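The question is how high the barrier of the step `COC(OC)[C@H:1]([CH:9]=[CH2:7])[O:3][C:2](C)=[NH:4]>>COC(OC)/[CH:1]=[CH:9]/[CH2:7][NH:4][C:2](C)=[O:3]` lies and what its transition state looks like.

The forecaster could see the structures, the bonds that change, the level and the medium, but it could see no number of the calculation. The step drawn here, read from left to right, is a [3,3]-sigmatropic rearrangement of an allylic imidate to an amide (the Overman type).

The structures can be read directly. In the reactant `[CH2:7]=[CH:9][C@H:1]([O:3][C:2](C)=[NH:4])C(OC)OC`, C1 carries the dimethoxymethyl group, a vinyl unit made of C9 and C7, and O3. O3 is joined to C2, and C2 bears a methyl group and a double bond to N4. In the product `COC(/[CH:1]=[CH:9]/[CH2:7][NH:4][C:2](C)=[O:3])OC`, N4 is bonded to C7 and to C2, and O3 is the carbonyl oxygen on C2. C1 still carries the dimethoxymethyl group and now shares a double bond with C9. In terms of bonds, N4-C7 forms and O3-C1 breaks. C2-O3 rises to a double bond, and N4-C2 drops to a single bond. C1-C9 rises to a double bond, and C9-C7 drops to a single bond.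

The forecaster reasoned that the dimethoxymethyl group on C1 would be weakly electron withdrawing. It thought this group would slightly disfavour positive character on C1 as O3-C1 lengthened, so the step should gain no strong acceleration. The forecaster expected the methyl group on C2 to do little. The forecaster judged that a thermal imidate rearrangement without a metal would require heating. The forecaster inferred its figure for the barrier from that need for heat.

Oxygen was thought to be the better leaving partner, and the forecaster thought nitrogen would be the softer nucleophile with the longer reach. The forecaster inferred one distance for the breaking O3-C1 and one for the forming N4-C7 from these two thoughts. The forecaster thought an amide would be far more stable than an imidate, and it reasoned that the step would be clearly exergonic. The forecaster reasoned that the transition state should then be not late. It concluded that both partial bonds would have intermediate lengths and that the transition state would be central.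

Now the calculation. Energies are given in free energy (low modes after Grimme, 1 M) at ωB97M-V/def2-TZVP//B3LYP-D3(BJ)/def2-SVP in the gas phase and a barrier is counted from the reactant at its lowest located minimum, unless something else is named. How many stages does the path have? The path has a single stage. Between its two ends the calculation gives a reaction energy of -16.2 kcal/mol in free energy (low modes after Grimme, 1 M) between the reactant and the product, each at its lowest located minimum at ωB97M-V/def2-TZVP//B3LYP-D3(BJ)/def2-SVP in the gas phase.

How high is the barrier? Keeping the structures of the saddle point and of the minima on both sides as B3LYP-D3(BJ)/def2-SVP gave them, the barrier in free energy (low modes after Grimme, 1 M) above the reactant at its lowest located minimum in the gas phase is 35.1 kcal/mol at B3LYP-D3(BJ)/def2-SVP, 33.9 kcal/mol at B3LYP-D3(BJ)/6-31G(d), 41.6 kcal/mol at M06-2X/def2-TZVP, 37.9 kcal/mol at PBE0-D3(BJ)/def2-SVP and 40.1 kcal/mol at ωB97M-V/def2-TZVP. On the height of the climb, the blind forecast of 29.0 kcal/mol for the barrier in free energy (low modes after Grimme, 1 M) above the reactant at its lowest located minimum at ωB97M-V/def2-TZVP//B3LYP-D3(BJ)/def2-SVP in the gas phase lies 11.1 kcal/mol under the calculated value.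

The surrounding medium is the next question. Going from the gas phase to a conductor-like polarizable continuum model of acetonitrile at B3LYP-D3(BJ)/def2-SVP, in electronic energy, lowers the barrier, counted from the reactant at its lowest located minimum, by 2.0 kcal/mol. Next, going from the gas phase to the SMD (solvation model based on density) continuum model of acetonitrile at B3LYP-D3(BJ)/def2-SVP, in electronic energy, lowers the barrier, counted from the reactant at its lowest located minimum, by 1.8 kcal/mol. Going from the gas phase to the SMD (solvation model based on density) continuum model of toluene at B3LYP-D3(BJ)/def2-SVP, in electronic energy, moves the barrier, counted from the reactant at its lowest located minimum, by 1.0 kcal/mol: the two values count as about the same.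

The saddle point itself remains. The reacting atoms form a ring of six atoms, in a chair. The forming bond shows an N4-C7 distance of 1.44 Å at the product end of the path and an N4-C7 distance of 2.16 Å at the transition state. The forecast of 2.15 Å for N4-C7 is 0.01 Å shorter than the calculated value and counts as a hit. The breaking bond goes from an O3-C1 distance of 1.44 Å at the reactant end of the path to an O3-C1 distance of 1.92 Å at the transition state. As to the carbon-oxygen distance, the forecast of 1.95 Å for O3-C1 is 0.03 Å longer than the calculated value and counts as a hit.

What do the electrons do at this point? Charges are IAO charges and bond orders are Wiberg bond orders in the IAO basis, at B3LYP-D3(BJ)/def2-SVP. The oxygen end carries -0.34 e on O3 at the reactant end of the path and then -0.46 e on O3 at the transition state. The nitrogen end carries -0.51 e on N4 at the reactant end of the path and then -0.45 e on N4 at the transition state. The alkene terminus carries -0.27 e on C7 at the reactant end of the path and then -0.15 e on C7 at the transition state.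

How far have the bonds come? The two drawn bonds stand with N4-C7 with a bond order of 0.33 and O3-C1 with a bond order of 0.42. Within the imidate unit the optimised structure has C2-O3 with a bond order of 1.33 and N4-C2 with a bond order of 1.56. The allyl side has C1-C9 with a bond order of 1.36 and C9-C7 with a bond order of 1.53. N4-C7 stands at 33% of its change in bond order, and O3-C1 stands at 53% of its change in bond order. The two forming and breaking bonds have made 43% of their change in bond order on average. The blind forecast that the transition state would be central holds: the transition state is central.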